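A: Let us begin with what sits next to the metal, and look at the whole step. `[Au+:3]<-1(<-[P:1](c2ccccc2)(c2ccccc2)c2ccccc2)<-[C:5](c2cc(c(N)nc2[NH2:4])C(c2ccccc2)=O)#[C:2]1C>>[Au:3](<-[P:1](c1ccccc1)(c1ccccc1)c1ccccc1)[C:5]1c2cc(C(=O)c3ccccc3)c(nc2[NH2+:4][C:2]=1C)N`

B: The ligands of Au3 at the start include triphenylphosphine, and the alkyne C5-C2 is the other partner, held side-on.

A: Energies and structures were produced by the neural network potential OrbMol v2.

B: The alkyne carries a methyl group on C2, while C5 is bonded to a pyridine ring. That ring also bears a benzoyl group and a free amino group. The amino group of N4 sits on the ring carbon between the ring nitrogen and the carbon that holds C5.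

A: What happens here is the closure of a five-membered ring by a neighbouring heteroatom on a gold-bound alkyne.

B: In the drawing C2-N4 forms while Au3-C2 breaks. In the end drawing, Au3 is bonded to C5 alone among the carbons of the old alkyne, and C2 keeps its methyl group. The new ring shares an edge with the pyridine ring, and N4 keeps its hydrogens and bears the formal charge.

A: The complex is a cation with one charge, taken without a counterion. How far has N4 come when the step reaches its summit?

B: C2-N4 moves from 2.26 Å at the top to 1.53 Å at the finish.

A: Does the metal let go of C2 early or late?

B: At the top Au3-C2 reads 2.91 Å; it is 2.28 Å at the outset and 3.17 Å at the finish. Au3-C5 stands at 2.10 Å at the top, against 2.27 Å at the outset and 2.07 Å at the finish.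

A: Does the alkyne stretch along the way?

B: C5-C2 runs from 1.23 Å at the outset to 1.26 Å at the top and to 1.34 Å at the finish.

A: And how does the metal swing around C5?

B: At the top the angle Au3-C5-C2 comes to 118°; it is 75° at the outset and 136° at the finish.

A: Does P1 stay in place through all this?

B: Au3-P1 is 2.31 Å at the outset, 2.30 Å at the top and 2.31 Å at the finish. The angle P1-Au3-C5 is 168° both at the top and at the finish.

A: What about the energies?

B: OrbMol v2 approximates ωB97M-V/def2-TZVPD, and a small network taught at that level on like steps corrected its electronic energies.

A: Where does the scale begin?

B: Gas-phase electronic energy is meant, measured from the starting minimum.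

A: The path climbs to a saddle point 20.2 kcal/mol above the start.

B: A single starting conformer underlies the barrier.

A: And where does the path end?

B: The second minimum sits 1.4 kcal/mol above the first. The profile then gives an activation barrier of 18.8 kcal/mol for the way back.

A: What do those figures leave out?

B: The electronic energies hold no zero-point energy.

A: The earlier and later steps of the cycle were not calculated.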